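Drawn with labels on the reacting atoms, the step is `c1c(ncc(c1)C(=O)/[CH:1]=[CH:6]/c1cnc(cc1)Cl)Cl.[CH:2]1=[CH:3]C[CH:9]=[CH:5]1.N(C(Nc1cc(C(F)(F)F)cc(C(F)(F)F)c1)=S)C1CCCCC1>>c1nc(ccc1[C@H:6]1[C@H:1](C(c2cnc(Cl)cc2)=O)[C@@H:9]2C[C@H:3]1[CH:2]=[CH:5]2)Cl.c1c(C(F)(F)F)cc(cc1C(F)(F)F)NC(NC1CCCCC1)=S`. This is a Diels-Alder reaction of an unsaturated carbonyl compound with a thiourea beside it. In the substrate, C1 and C6 are joined by a double bond. C1 bears the carbonyl group, C6 bears a chloropyridyl ring, and a second chloropyridyl ring sits on the carbonyl carbon. In the cyclopentadiene, double bonds join C3 to C2 and C5 to C9, while a methylene group links C3 and C9 and closes the five-membered ring. The aryl cyclohexyl thiourea appears unchanged on both sides. In the product, C6-C3 and C1-C9 are new bonds, C1-C6, C3-C2 and C5-C9 are single bonds, and C2-C5 is a double bond. The former methylene group bridges C3 and C9.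

The forecaster was shown the structures, the changing bonds, the method and the questions, but no number. It reasoned that the thiourea should sit on the carbonyl oxygen, lower the acceptor orbital of the substrate and polarise the alkene. The forecaster thought that this polarisation would make C6 the main electrophilic site, and it expected C3 to attack there ahead of the C1-C9 closure. It argued that the carbonyl group on C1 would take up the developing negative charge, so that this bond should lag. The forecaster expected C6-C3 to be clearly shorter than C1-C9 at the transition state. It judged the cyclopentadiene a readily reacting diene, and it judged the substrate a moderate dienophile because conjugation with the aryl ring would be partly lost. The forecaster expected the electron-withdrawing rings and the activation by the thiourea to lower the barrier. It assumed that attraction between the associated partners would give no reduction, since energy should be counted from their minimum.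

OrbMol v2 (a neural network potential) produced both energies and geometries. The potential aims to copy ωB97M-V with def2-TZVPD. A small network trained on like steps at the potential's target DFT level corrected geometries and energies alike. Barriers count from the minimum at the start of the path, as gas-phase electronic energy; at the start of the path the molecules lie together as a single complex. The reaction faces a 17.9 kcal/mol barrier. The blind guess of 15.0 kcal/mol for the barrier lay 2.9 kcal/mol too low. The step as a whole comes with an energy change of -18.3 kcal/mol, from the first minimum to the last, the products staying together as one complex. In the product structure the new bonds appear as C6-C3 measuring 1.57 Å at the product end and C1-C9 measuring 1.57 Å at the path's end. Only one starting conformer and arrangement of the partners was followed.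

Wiberg bond orders were computed with GFN2-xTB. The saddle point has a C1-C6 bond order of 1.38 in the transition state, a C3-C2 bond order of 1.40 and a C5-C9 bond order of 1.48. Between the two central diene carbons stands a C2-C5 bond order of 1.42. The forming bonds show a C6-C3 bond order of 0.38 and a C1-C9 bond order of 0.24.

The geometry of this saddle point comes next, and the optimised structure has a C6-C3 length of 2.09 Å at the transition state. The guess of 2.10 Å for C6-C3 was 0.01 Å too long. The second forming bond appears as C1-C9 measuring 2.33 Å at the transition state. The forecast of 2.50 Å for C1-C9 ended up 0.17 Å too long. The carbonyl group on the alkene lies away from the diene (exo), and the other approach is not told here.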